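Question: for the step `CC(=O)c1ccc(-c2cnc[c:3]([N:2]=[N+:9]=[N-:5])[n:7]2)cc1>>CC(=O)c1ccc(-c2cnc[c:3]3[n:2][n:9][n:5][n:7]23)cc1`, how high is the barrier, and how does its value change with the kind of energy quoted?

Answer: the drawn structures come first. The azide group is bonded through N2 to C3 of a pyrazine ring. Its chain runs N2, N9, N5, with a formal positive charge on N9 and a formal negative charge on N5. N7 is the ring nitrogen bonded to C3, and its other ring neighbour is the carbon that bears a phenyl ring. That phenyl ring carries an acetyl group in the para position. In the product N5 is bonded to N7, so C3, N2, N9, N5 and N7 make up a new ring fused to the pyrazine. N7-N5 is the new bond.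

The step drawn here, read from left to right, is an azide-tetrazole ring closure.

From the structures one would expect the cost of bending the azide and the willingness of N7 to donate to govern the barrier. The forecaster reasoned that N7 in an electron-poor ring would be a weak donor, and that this would raise the barrier. The forecaster argued that the para acetyl group would drain further density from N7 and make closure harder still. The forecaster expected the new aromatic ring and its extra sigma bond to roughly balance the loss of the linear azide. The reaction should therefore be close to thermoneutral and slightly downhill.

For the energies that come next, unless something else is named, barriers are counted from the reactant at its lowest located minimum and given in electronic energy, in the gas phase, at ωB97M-V/def2-TZVP//B3LYP-D3(BJ)/def2-SVP. The calculation finds a barrier of 20.7 kcal/mol in electronic energy above the reactant at its lowest located minimum at ωB97M-V/def2-TZVP//B3LYP-D3(BJ)/def2-SVP in the gas phase. Concerning the height of this climb, the blind forecast of 24.0 kcal/mol for the barrier in electronic energy above the reactant at its lowest located minimum at ωB97M-V/def2-TZVP//B3LYP-D3(BJ)/def2-SVP in the gas phase came out 3.3 kcal/mol too high.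

The free energy of activation is the difference in Gibbs free energy between the transition state and the reactant minimum, taken at a stated temperature and standard state.

With zero-point energy included, the step has a barrier of 20.2 kcal/mol in electronic energy with zero-point energy above the reactant at its lowest located minimum at ωB97M-V/def2-TZVP//B3LYP-D3(BJ)/def2-SVP in the gas phase. Turning to enthalpy, the step shows a barrier of 19.5 kcal/mol in enthalpy above the reactant at its lowest located minimum at ωB97M-V/def2-TZVP//B3LYP-D3(BJ)/def2-SVP in the gas phase. The harmonic treatment of free energy brings a barrier of 22.2 kcal/mol in free energy (harmonic, 1 atm) above the reactant at its lowest located minimum at ωB97M-V/def2-TZVP//B3LYP-D3(BJ)/def2-SVP in the gas phase. Recast for the other standard state, this treatment yields a barrier of 22.2 kcal/mol in free energy (harmonic, 1 M) above the reactant at its lowest located minimum at ωB97M-V/def2-TZVP//B3LYP-D3(BJ)/def2-SVP in the gas phase. The Grimme treatment of the low modes gives a barrier of 21.4 kcal/mol in free energy (low modes after Grimme, 1 atm) above the reactant at its lowest located minimum at ωB97M-V/def2-TZVP//B3LYP-D3(BJ)/def2-SVP in the gas phase. Its counterpart for the other standard state is a barrier of 21.4 kcal/mol in free energy (low modes after Grimme, 1 M) above the reactant at its lowest located minimum at ωB97M-V/def2-TZVP//B3LYP-D3(BJ)/def2-SVP in the gas phase.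

The step leads on to the fused product. The path has a reaction energy of 4.5 kcal/mol in electronic energy between the minima at the two ends of the path at B3LYP-D3(BJ)/def2-SVP in the gas phase. The path also has a reaction energy of -1.4 kcal/mol in electronic energy between the minima at the two ends of the path at ωB97M-V/def2-TZVP//B3LYP-D3(BJ)/def2-SVP in the gas phase. The step has a reaction energy of -1.5 kcal/mol in electronic energy between the reactant and the product, each at its lowest located minimum at ωB97M-V/def2-TZVP//B3LYP-D3(BJ)/def2-SVP in the gas phase.

The blind forecast of -2.0 kcal/mol for the reaction energy in electronic energy between the reactant and the product, each at its lowest located minimum at ωB97M-V/def2-TZVP//B3LYP-D3(BJ)/def2-SVP in the gas phase came out 0.5 kcal/mol too low, which counts as a hit.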